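`CCC[C@H:9]([CH3:1])[O:6][C:5](SC)=[S:2]>>CCC[CH:9]=[CH2:1].CS[C:5](=[O:6])[SH:2]`

`CS[C:5](=[S:2])[O:6][C@H:9](C#N)[CH3:1]>>CS[C:5]([SH:2])=[O:6].N#C[CH:9]=[CH2:1]`

Each of the two reactions drawn here, read from left to right, is a Chugaev elimination.

The single change between the two structures stands on C9: the 2-pentyl member carries a propyl chain there, the 1-cyanoethyl member a cyano group. This group thus sits directly on a reacting atom. Each reactant is a methyl xanthate: C5 bears the thione sulfur S2, a methylthio group and O6, and O6 links C5 to the secondary carbon C9. Besides the changed group and O6, C9 holds one hydrogen and the methyl carbon C1, which bears H1. In both reactions H1 passes from C1 to S2: H1-S2 forms and H1-C1 breaks. C9-O6 breaks in the same step. C1-C9 rises to a double bond, O6-C5 rises to a double bond, and C5-S2 drops to a single bond. At the transition state H1, S2, C5, O6, C9 and C1 form a ring of six atoms. The 2-pentyl member gives a terminal alkene with the propyl chain on C9; the 1-cyanoethyl member gives acrylonitrile. The second product of both is the same dithiocarbonate, in which C5 bears the carbonyl oxygen O6, the methylthio group and S2, now a thiol sulfur carrying the former H1.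

Electronic energy and the gas phase apply to every barrier here; the energies at both levels rest on the geometries optimised at B3LYP-D3(BJ)/def2-SVP; the zero of both barriers is the reactant at its lowest located minimum; which barrier is the lower is said only for gaps over 1.0 kcal/mol. The 2-pentyl member's barrier stands at 37.1 kcal/mol and the 1-cyanoethyl member's at 35.1 kcal/mol at B3LYP-D3(BJ)/def2-SVP; the 1-cyanoethyl member's is the lower by 2.0 kcal/mol. The 2-pentyl member comes to a barrier of 43.5 kcal/mol at ωB97M-V/def2-TZVP, the 1-cyanoethyl member to one of 44.0 kcal/mol; with 0.5 kcal/mol between the two, the barriers are too close to call. Going from B3LYP-D3(BJ)/def2-SVP to ωB97M-V/def2-TZVP, the barrier of the 2-pentyl member moves by +6.4 kcal/mol, that of the 1-cyanoethyl member by +8.9 kcal/mol; the gap between the two, counted as the 1-cyanoethyl member's barrier less the 2-pentyl member's, changes from -2.0 kcal/mol to +0.5 kcal/mol, by 2.5 kcal/mol. Across 74 counted pairs of 90 reactions in this class, the sizes of the moves have these medians: 6.0 kcal/mol for a barrier, 0.6 kcal/mol for a gap; for eight of ten gaps the move is 1.2 kcal/mol or less; 55 of the pairs have a gap that is called at B3LYP-D3(BJ)/def2-SVP: at ωB97M-V/def2-TZVP the order is kept in 45 of these, turned round in none and too close to call in 10; this pair is among those counted. Where a further pair of the class comes in, the gap at B3LYP-D3(BJ)/def2-SVP carries over to ωB97M-V/def2-TZVP as it is, within 1.2 kcal/mol in eight cases of ten; a barrier by itself moves by 6.0 kcal/mol in the median, at least twice as far as a gap (0.6 kcal/mol); these numbers leave aside how near either level comes to the truth. This pair's gap moves by 2.5 kcal/mol, beyond the allowance of 1.2 kcal/mol; the 1-cyanoethyl member has the lower barrier at B3LYP-D3(BJ)/def2-SVP; at ωB97M-V/def2-TZVP the two are too close to call.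

How often such an estimate holds was counted on some computed cases of the class; for further cases it may hold less often.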